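Two bonds have to be made and one broken in `COC(=O)OC[C:3]#[CH:9].C[S:7][OH:5]>>COC(=O)OC/[CH:3]=[CH:9]/[S@:7](C)=[O:5]`: C3-H5 and C9-S7 form, and O5-H5 breaks. The molecule that takes on the new bonds is a terminal alkyne. Its end carbon, C9, carries one hydrogen, and its inner carbon, C3, carries a methylene group. That methylene group is joined through an oxygen to a methyl carbonate, with the carbonyl carbon one oxygen away from it. The other molecule is methanesulfenic acid: S7 carries a methyl group and O5, and O5 carries H5, the one hydrogen that moves. In the product, C3 and C9 are joined by a double bond where the alkyne had a triple bond. C3 now bears the former H5 beside its methylene group, and C9 bears S7 beside its own hydrogen. The methylene group and S7 stand on opposite sides of the double bond, which is the (E) form as drawn. S7 now bears the methyl group, C9 and O5, the S7-O5 bond has gone from single to double as drawn, and the sulfur with its oxygen makes up a sulfoxide.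

30 reactions that we have computed ourselves make up a card (the numbers of one class's reactions, counted together) of this reaction's class: each is, as drawn, a syn addition of a sulfenic acid to an alkyne over five centres, giving the vinyl sulfoxide; all of them pair a terminal alkyne with methanesulfenic acid or another sulfenic acid; the card takes, of each reaction, the path that forms the new stereogenic double bond in the (E) form; each holds 6 to 12 non-hydrogen atoms in all. Electronic energies throughout, at ωB97M-V/def2-TZVP//B3LYP-D3(BJ)/def2-SVP in the gas phase; barriers are measured from the separated molecules. From 10.9 kcal/mol to 16.9 kcal/mol run the middle eight tenths of the card's barriers; the median of all is 14.8 kcal/mol. As an estimate for a member left out, the median of the others has a mean absolute error of 1.7 kcal/mol; for 60% of the members it lies within two kcal/mol. Left out in its turn, this reaction is given 14.9 kcal/mol. Calculated, this reaction's barrier is 11.0 kcal/mol. This barrier lies at the lower edge of the span in which eight of ten of the card's barriers lie, within 0.1 kcal/mol of that end. The estimate missed by 3.9 kcal/mol, too high; that is larger than the card's mean error of 1.7 kcal/mol. At the saddle point, the card has C3-H5 between 1.43 Å and 1.56 Å in eight of ten reactions and estimates 1.46 Å; calculated: 1.50 Å; the card has C9-S7 between 2.31 Å and 2.37 Å in eight of ten reactions and estimates 2.34 Å; calculated: 2.28 Å; the card has O5-H5 between 1.10 Å and 1.17 Å in eight of ten reactions and estimates 1.16 Å; calculated: 1.13 Å.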